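`O=[C:7]=[C:1](Br)Br.C[C:5]#[CH:3]`

Which bonds form and which are lost when this ketene and this alkyne combine, and where does the step stand in its class? Two bromine atoms sit on C1 of the ketene `O=[C:7]=[C:1](Br)Br`, and its neighbour C7 carries the oxygen; in the alkyne `C[C:5]#[CH:3]`, a methyl group sits on C5 and a hydrogen on C3. The product side holds `C[C:5]1=[CH:3][C:1](Br)(Br)[C:7]1=O`. The step drawn here, read from left to right, is a [2+2] cycloaddition of a ketene with an alkyne to a cyclobutenone. On the left, C1 and C7 share a double bond, and C5 and C3 share a triple bond. Two new bonds appear on the product side. C1-C3 forms, joining the carbon with the two bromines to the alkyne end with the hydrogen. C7-C5 forms, joining the carbon with the oxygen to the alkyne end with the methyl group. C1-C7 drops to a single bond, and C5-C3 drops to a double bond. The carbons C1, C3, C5 and C7 make up a four-membered ring. The energies are electronic, in the gas phase; both levels are run on one set of geometries, from B3LYP-D3(BJ)/def2-SVP; reaction energies are differences between the separate, relaxed molecules of the two sides. The reaction energy of this step is -48.7 kcal/mol at M06-2X/def2-TZVP, -52.1 kcal/mol at ωB97M-V/def2-TZVP, a shift of -3.4 kcal/mol. Among the 76 steps counted for this class, the shift has its median at -3.7 kcal/mol; -4.7 kcal/mol to -2.7 kcal/mol holds eight of ten; among those counted, this step lies inside that span. Given a further step of the class, take 3.7 kcal/mol off its reaction energy at M06-2X/def2-TZVP to estimate the one at ωB97M-V/def2-TZVP, with a margin of 1.0 kcal/mol (how far the span above reaches from its median); what the margin covers is the shift's spread among the counted steps, not the error of either level. Applied to this step, the rule turns -48.7 kcal/mol into -52.4 kcal/mol (less 3.7 kcal/mol); the value computed at ωB97M-V/def2-TZVP is -52.1 kcal/mol, 0.3 kcal/mol away, inside the margin.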